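A: Start at the far end of this drawing. `[Pd+:6]([c:4]1sccc1-c1c(Oc2c3c(c(=O)n(C)n2)ccs3)cc(cc1)C(F)(F)F)(<-[OH:2][B-:5](O)([c:3]1ccc(cc1)F)O)<-[P:1](C)(C)c1ccccc1>>[Pd:6]([c:4]1sccc1-c1c(cc(C(F)(F)F)cc1)Oc1c2c(ccs2)c(n(n1)C)=O)([c:3]1ccc(cc1)F)(<-[OH:2][B:5](O)O)<-[P:1](C)(C)c1ccccc1`

B: There a methylated pyridazinone ring is fused to a thiophene, and an ether oxygen ties it to a benzene ring bearing a trifluoromethyl group. That benzene ring sits on another thiophene, whose carbon C4 is attached to Pd6.

A: What else sits on the metal?

B: P1 belongs to dimethylphenylphosphine. O2 gives both electrons to Pd6 and belongs to a borate, where B5 carries hydroxyl groups and a fluorophenyl ring. At the start C3 is bound to B5 and already reaches the fourth site on Pd6.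

A: What kind of step is this?

B: The step is the transmetalation of an aryl boronate to palladium. Pd6-C3 forms and C3-B5 breaks. A neural network potential named OrbMol v2 yielded geometries and energies.

A: Tell the forecast first.

B: The forecaster saw a cationic square-planar metal and judged the fluoroaryl group pre-organised, with only a slide from boron to palladium to make through the ring of Pd6, O2, B5 and C3. An electron-rich borate facing a cationic metal led it to think charge flowed readily, and it gave the para fluorine little effect. It looked for a modest barrier, paid mostly in distorting that ring and placing a strong donor opposite the phosphine. It put the saddle fairly early to midway. Charge neutralisation in the gas phase, it argued, strongly favoured the product, though the aryl groups cis to each other and the weakened oxygen donor gave some gain back.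

A: What did the calculation give?

B: Values are gas-phase electronic energy, counted from the starting minimum. The path carries a climb of 8.9 kcal/mol to the saddle point. The path was followed from a single starting conformer. The guess of 10.0 kcal/mol for the barrier lay 1.1 kcal/mol too high. The end lies 8.9 kcal/mol below the start. On end minus start the forecaster named -13.0 kcal/mol, which is 4.1 kcal/mol too low. The end faces a barrier of 17.8 kcal/mol for the way back.

A: What does the geometry at the top look like?

B: At the top C3 stands opposite P1, and O2 opposite C4. The angle P1-Pd6-C3 is 174° at the top and 178° at the finish. Pd6-C3 measures 2.12 Å at the top, against 2.33 Å at the outset and 2.04 Å at the finish. The guess of 2.20 Å for the forming bond at the transition state turned out 0.08 Å too long. C3-B5 is 1.65 Å at the outset and 2.01 Å at the top. On the breaking bond at the transition state the forecaster gave 1.88 Å, which is 0.13 Å too short.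

A: What stands behind these figures?

B: The potential mimics ωB97M-V/def2-TZVPD. B5-O2 is 1.57 Å at the outset, 1.49 Å at the top and 1.40 Å at the finish. Pd6-P1 is 2.25 Å at the outset, 2.33 Å at the top and 2.40 Å at the finish. Pd6-C4 is 1.97 Å at all three points.

A: How far does the survey of arrangements go?

B: No further arrangement of the groups round palladium was computed.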